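What sits on the reacting atoms, before anything is assumed? The reaction as drawn is `O=C(c1ccc([C:7]#[N+:4][S-:9])cc1)C(F)(F)F.CO[CH:3]=[CH2:8]>>CO[C@H:3]1[C:7](c2ccc(C(=O)C(F)(F)F)cc2)=[N:4][S:9][CH2:8]1`. C7 carries a benzene ring, and that ring bears a trifluoroacetyl group in the para position. C7 is joined to N4, which has the formal positive charge, and N4 to S9, which has the formal negative charge and ends the chain. In the other partner C3 bears a methoxy group, while C8 is a bare methylene end. Two bonds must form, C7-C3 and S9-C8, while C3-C8 drops to a single bond and C7-N4 drops from a triple to a double bond. The product holds a five-membered ring of three carbons, one nitrogen and one sulfur.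

The step drawn here, read from left to right, is a 1,3-dipolar cycloaddition of a nitrile sulfide to an alkene.

What should one suppose about the height of the climb? The forecaster reasoned that this dipole would be reactive and weakly stabilised. It judged the pairing with this alkene to be a matched one. It thought the aryl conjugation would stabilise the reactant dipole and slightly raise the barrier. And the energy at the far end? The forecaster expected an exothermic reaction. It reasoned that two pi bonds would be traded for two sigma bonds plus a carbon-nitrogen double bond. It argued that the loss of the dipole's charge separation would drive the reaction. The weak carbon-sulfur bond should temper that gain.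

All of that is still unchecked, and a number needs its terms stated. Energies are given in electronic energy at ωB97M-V/def2-TZVP//B3LYP-D3(BJ)/def2-SVP in the gas phase, unless something else is named, and a barrier is counted from the separated molecules. How high is the saddle point on those terms? The calculation finds a 12.1 kcal/mol barrier in electronic energy above the separated molecules at ωB97M-V/def2-TZVP//B3LYP-D3(BJ)/def2-SVP in the gas phase. The blind forecast of 14.0 kcal/mol for the barrier in electronic energy above the separated molecules at ωB97M-V/def2-TZVP//B3LYP-D3(BJ)/def2-SVP in the gas phase lies 1.9 kcal/mol over the calculated value and counts as a hit.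

But does that value depend on the method? With the saddle point and the minima on both sides kept as optimised at B3LYP-D3(BJ)/def2-SVP, the barrier in electronic energy above the separated molecules in the gas phase comes to 7.2 kcal/mol at B3LYP-D3(BJ)/def2-SVP, 16.0 kcal/mol at B3LYP/6-31G(d), 9.1 kcal/mol at PBE0-D3(BJ)/def2-TZVP, 12.8 kcal/mol at ωB97X-D/6-311+G(d,p) and 12.1 kcal/mol at ωB97M-V/def2-TZVP. How far does each one move from the level of the geometries? In electronic energy in the gas phase, the change from B3LYP-D3(BJ)/def2-SVP to B3LYP/6-31G(d)//B3LYP-D3(BJ)/def2-SVP raises the barrier, counted from the separated molecules, by 8.8 kcal/mol. In the same way, in electronic energy in the gas phase, the change from B3LYP-D3(BJ)/def2-SVP to PBE0-D3(BJ)/def2-TZVP//B3LYP-D3(BJ)/def2-SVP raises the barrier, counted from the separated molecules, by 1.8 kcal/mol. Likewise, in electronic energy in the gas phase, the change from B3LYP-D3(BJ)/def2-SVP to ωB97X-D/6-311+G(d,p)//B3LYP-D3(BJ)/def2-SVP raises the barrier, counted from the separated molecules, by 5.5 kcal/mol.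

And what of a surrounding medium, which the gas phase leaves out? Two media were tried, each with two continuum models. Going from the gas phase to a conductor-like polarizable continuum model of acetonitrile at B3LYP-D3(BJ)/def2-SVP, in electronic energy, raises the barrier, counted from the separated molecules, by 3.0 kcal/mol. With the other model of that medium, going from the gas phase to the SMD (solvation model based on density) continuum model of acetonitrile at B3LYP-D3(BJ)/def2-SVP, in electronic energy, raises the barrier, counted from the separated molecules, by 3.4 kcal/mol. For the second medium, going from the gas phase to a conductor-like polarizable continuum model of toluene at B3LYP-D3(BJ)/def2-SVP, in electronic energy, raises the barrier, counted from the separated molecules, by 1.6 kcal/mol. And in the last case, going from the gas phase to the SMD (solvation model based on density) continuum model of toluene at B3LYP-D3(BJ)/def2-SVP, in electronic energy, raises the barrier, counted from the separated molecules, by 2.2 kcal/mol.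

Where does the step lead? The step has a reaction energy of -43.2 kcal/mol in electronic energy between the minima at the two ends of the path at ωB97M-V/def2-TZVP//B3LYP-D3(BJ)/def2-SVP in the gas phase. The path also has a reaction energy of -32.5 kcal/mol in electronic energy between the minima at the two ends of the path at B3LYP-D3(BJ)/def2-SVP in the gas phase. The calculation adds a reaction energy of -49.6 kcal/mol in electronic energy between the separate, relaxed molecules of the two sides at ωB97M-V/def2-TZVP//B3LYP-D3(BJ)/def2-SVP in the gas phase. The blind forecast of -45.0 kcal/mol for the reaction energy in electronic energy between the separate, relaxed molecules of the two sides at ωB97M-V/def2-TZVP//B3LYP-D3(BJ)/def2-SVP in the gas phase lies 4.6 kcal/mol over the calculated value.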